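Start with the bonds you have to make in `[CH:4]#[N+:8][NH-:5].CCN(C)[C:3]#[N:9]>>CCN(C)[c:3]1[nH:5][n:8][cH:4][n:9]1`: C4-N9 and N5-C3 are the two new ones, and C4-N8, N9-C3 and N8-N5 are the three bonds already present among the reacting atoms. As drawn, from left to right, this step is a 1,3-dipolar cycloaddition of a nitrile imine to a nitrile.

What does the left-hand molecule look like? `[CH:4]#[N+:8][NH-:5]` is a chain of three heavy atoms: C4 carries one hydrogen and a triple bond to N8, N8 is bonded to N5, and N5 carries one hydrogen. You see a formal positive charge on N8 and a formal negative charge on N5. Beyond those two hydrogens, this molecule carries no further group.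

What about the other molecule? In `CCN(C)[C:3]#[N:9]`, C3 is triple-bonded to N9, and its one further neighbour is an amine nitrogen bearing an ethyl group and a methyl group. That nitrogen stands outside the reacting atoms. N9 has no neighbour but C3.

How do the two molecules meet? C4 bonds to N9, and N5 bonds to C3. Trace the loop yourself: C4, N8, N5, C3, N9 and back to C4. At the saddle point these reacting atoms form a ring of five atoms. No bond among them breaks outright: each link already drawn stays in place as a link.

And what is new in `CCN(C)[c:3]1[n:9][cH:4][n:8][nH:5]1`? You now have a five-membered ring of three nitrogens and two carbons, and the two formal charges are gone. C3 bears the amine nitrogen with its ethyl and methyl groups, while C4 and N5 each bear their hydrogen.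

Gas phase, electronic energies, barriers from the separated molecules; the geometries come from B3LYP-D3(BJ)/def2-SVP. This step's barrier is 8.7 kcal/mol at B3LYP/def2-SVP and 3.7 kcal/mol at B3LYP-D3(BJ)/def2-SVP: it moves by -5.0 kcal/mol. The 32 steps of its class computed alike show -5.5 kcal/mol in the median for that change, eight of ten between -6.8 kcal/mol and -4.6 kcal/mol: this step lies inside that span. Add the class's median to a barrier at B3LYP/def2-SVP: in eight of ten or more of these steps the sum lay within 1.3 kcal/mol of the barrier at B3LYP-D3(BJ)/def2-SVP; on a next step of the class allow for as much. For this step the sum is 3.2 kcal/mol and the barrier at B3LYP-D3(BJ)/def2-SVP 3.7 kcal/mol: 0.5 kcal/mol apart, within the allowance; without the median added the miss is 5.0 kcal/mol; this step is itself among the 32 steps counted.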